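`[H]/[N:5]=[CH:3]/[CH:1]=[CH:8]/O.C[CH3:2]`

C8-C2 and N5-H2 have to be made and C2-H2 has to be broken in this reaction: `[H]/[N:5]=[CH:3]/[CH:1]=[CH:8]/O.C[CH3:2]>>C[CH2:2][CH:8](O)/[CH:1]=[CH:3]\[NH2:5]`. The steps of one class all share one pattern of changing bonds between the same elements; in this step a carbon-carbon bond forms, a hydrogen-nitrogen bond forms, a carbon-hydrogen bond breaks, a carbon-carbon single bond becomes a double bond, a carbon-carbon double bond becomes a single bond and a carbon-nitrogen double bond becomes a single bond; the members are steps that start from two molecules, taken from a public data set and computed anew. The class takes in which changing bonds share an atom and leaves out all else in a structure; in size the members go up to 9 non-hydrogen atoms.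

What are the two molecules? One is a chain of four heavy atoms with a hydroxyl group at one end. N5 is double-bonded to C3, C3 is single-bonded to C1, and C1 is double-bonded to C8. N5, C3 and C1 bear one hydrogen each, and C8 bears one hydrogen beside the hydroxyl group. The other molecule is ethane, in which C2 carries a methyl group and three hydrogens, H2 among them.

Which atoms of the chain take up the two fragments of ethane? Its two ends do: C8 takes C2, and N5 takes H2. At the saddle point the reacting atoms C8, C2, H2, N5, C3 and C1 form a ring of six atoms.

What becomes of the bonds along the chain? N5-C3 drops to a single bond, C1-C3 rises to a double bond, and C8-C1 drops to a single bond.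

What is new in the product? C8 now bears an ethyl group beside its hydroxyl group and its hydrogen, and N5 is an amino nitrogen with two hydrogens.

On geometries from B3LYP-D3(BJ)/def2-SVP throughout: electronic energies in the gas phase, with barriers from the separated molecules. The barrier of this step: 46.2 kcal/mol at M06-2X/def2-TZVP; 47.4 kcal/mol at ωB97M-V/def2-TZVP; the move, +1.2 kcal/mol. In its class, 51 steps computed alike, the same change comes to +0.7 kcal/mol in the median and to between -0.1 kcal/mol and +1.1 kcal/mol in eight of ten: this step lies over the upper end of that span. The class's median move, +0.7 kcal/mol, is smaller than the allowance: on a next step of this class computed alike it is the allowance that counts: 0.8 kcal/mol around the barrier at M06-2X/def2-TZVP with the median added, as in eight of ten or more of these steps. If nothing is added, this step's barrier at M06-2X/def2-TZVP is 1.2 kcal/mol off the one at ωB97M-V/def2-TZVP; adding the median gives 46.9 kcal/mol and leaves 0.5 kcal/mol: within the allowance; that allowance is the span's longer side from the median: a step can lie beyond the end nearer the median and within the allowance. This step is one of the 51 steps counted.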